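`[H]/N=[C:4](C)/[CH:2]=[CH:8]\[O:3]O`

Ring to keep in mind: four reacting atoms at the saddle point, C4, C2, C8 and O3, in the step `[H]/N=[C:4](C)/[CH:2]=[CH:8]\[O:3]O>>[H]/N=[C:4](\C)[O:3]O.[CH:8]#[CH:2]`. This step is classed by the bonds that change in it: a carbon-oxygen bond forms, a carbon-carbon bond breaks, a carbon-oxygen bond breaks and a carbon-carbon double bond becomes a triple bond; the other members are steps that start from one molecule, taken from a public data set and computed anew, that share this pattern. The sorting looks at the changing bonds and at which of them share an atom, at nothing beyond in the molecule; the members hold up to 10 non-hydrogen atoms.

Reactant first: one open chain, an alkenyl hydroperoxide with an imine carbon on the alkene. Reading along the chain, C4 is the imine carbon, double-bonded to a nitrogen that carries a hydrogen, and it also bears a methyl group. C4 is joined by a single bond to C2. C2 carries one hydrogen and is double-bonded to C8. C8 carries one hydrogen as well and is singly bonded to O3. O3 is the inner oxygen of the hydroperoxy group, linked to a second oxygen that ends in a hydrogen. Note that C4 and O3 have no bond in the reactant: they stand three bonds apart along the chain.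

Now the changes. C4-O3 forms. C4-C2 breaks and C8-O3 breaks, two bonds lost in the same step. C8-C2 rises to a triple bond. One molecule gives two. In the first product, C4 now holds the nitrogen, the methyl group and O3, with O3 between C4 and the hydroxyl oxygen. The second product is ethyne, with C8 and C2 each bearing one hydrogen at the triple bond.

Both barriers count from the minimum at the reactant end of the path, at B3LYP-D3(BJ)/def2-SVP, with geometries and harmonic frequencies of that level, as an ideal gas at 298.15 K and 1 atm; in this class one molecule passes through the saddle point. From electronic to Gibbs free energy a barrier adds three changes: zero-point energy, thermal enthalpy, and entropy times minus the temperature. In free energy the barrier of this step reads 92.9 kcal/mol, in electronic energy 96.8 kcal/mol: they differ by the correction, -3.9 kcal/mol. A lone molecule gives up neither its translation nor much of its rotation on the way up, so the entropy term stays small: -0.2 kcal/mol. 78 steps counted for the class: a median correction of -3.0 kcal/mol, four in five between -4.5 kcal/mol and -2.0 kcal/mol; this step's correction lies inside that range. On a further step of the class take 3.0 kcal/mol off the electronic barrier and keep a margin of 1.5 kcal/mol: that held in at least four of five counted steps. 96.8 kcal/mol less 3.0 kcal/mol leaves 93.8 kcal/mol; computed: 92.9 kcal/mol; the gap, 0.9 kcal/mol, lies inside the margin.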